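A student asks: when this diazo compound meets this bromo-substituted alkyne, which alkyne carbon ends up on which end of the diazo group?

Let us begin with what the drawings tell us. The diazo partner is `CC[C:5](C)=[N+:9]=[N-:8]`. Its carbon C5 carries an ethyl group and a methyl group and is bonded to N9, which is bonded in turn to the terminal nitrogen N8. As drawn, N9 has a formal positive charge and N8 a formal negative one. The alkyne partner is `C[C:4]#[C:7]Br`. Its triple bond joins C4 and C7, with a methyl group on C4 and a bromine on C7. Each alkyne carbon therefore has one substituent, and the two substituents differ.

Two ends of the diazo group meet two ends of the triple bond, and that gives a fork with two branches. On one branch, C5-C7 forms and N8-C4 forms. The bromo-bearing carbon is then bonded to carbon, and this is the bromo-bearing carbon at carbon path: `CC[C:5](C)=[N+:9]=[N-:8].C[C:4]#[C:7]Br>>CC[C@@:5]1(C)[N:9]=[N:8][C:4](C)=[C:7]1Br`. On the other branch, C5-C4 forms and N8-C7 forms. The bromo-bearing carbon is then bonded to nitrogen, and this is the bromo-bearing carbon at nitrogen path, which leads to `CC[C@@:5]1(C)[N:9]=[N:8][C:7](Br)=[C:4]1C`. Both branches close a ring of five atoms, made of C5, N9, N8 and the two alkyne carbons. In both, C5-N9 drops to a single bond and C4-C7 drops to a double bond.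

What might one foresee from the structures alone? The forecaster thought that the ethyl and methyl groups would make C5 the more reactive end of the dipole. It reasoned that N8 would go wherever C5 led, and that the question would come down to which alkyne carbon C5 would choose. The forecaster argued that bromine would push lone-pair density back into the triple bond. It wrongly held that this push should raise the amplitude of the empty orbital on the carbon remote from the bromine, C4, whereas such a push raises the amplitude of the filled orbital there. On that mistaken premise, a bond from C5 to C7 was expected to be electronically mismatched. The forecaster expected that the bromo-bearing carbon at nitrogen path would have the lower barrier, and it guessed how wide the gap would be.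

Energies are given in electronic energy at ωB97M-V/def2-TZVP//B3LYP-D3(BJ)/def2-SVP in the gas phase, unless something else is named, and a barrier is counted from the separated molecules.

The blind forecast that the bromo-bearing carbon at nitrogen path would have the lower barrier does not hold: the barrier in electronic energy above the separated molecules at ωB97M-V/def2-TZVP//B3LYP-D3(BJ)/def2-SVP in the gas phase on the bromo-bearing carbon at carbon path, 9.8 kcal/mol, is lower than that on the bromo-bearing carbon at nitrogen path, 13.0 kcal/mol.

As for the size of the gap, the blind forecast of 2.5 kcal/mol for the gap by which the bromo-bearing carbon at nitrogen path would lie below the other, both barriers taken in electronic energy above the separated molecules at ωB97M-V/def2-TZVP//B3LYP-D3(BJ)/def2-SVP in the gas phase, came out 5.7 kcal/mol too large.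

Placed side by side in the calculation, the barrier in electronic energy above the separated molecules at ωB97M-V/def2-TZVP//B3LYP-D3(BJ)/def2-SVP in the gas phase of the bromo-bearing carbon at carbon path lies 3.2 kcal/mol below that of the bromo-bearing carbon at nitrogen path. The bromo-bearing carbon at carbon path is favoured over the bromo-bearing carbon at nitrogen path, of the paths computed.

What do the two transition states look like? One convention comes in here: bond orders are Wiberg bond orders in the IAO basis and charges are IAO charges, at B3LYP-D3(BJ)/def2-SVP. The transition state is early in both paths.

Now look at the two new bonds of each path. C5-C7 has made 25% of its change in bond order at the transition state of the bromo-bearing carbon at carbon path, and N8-C4 has made 19% of its change in bond order. Turning to the other path, C5-C4 has made 24% of its change in bond order at the transition state of the bromo-bearing carbon at nitrogen path, and N8-C7 has made 21% of its change in bond order.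

Next, the charges on the four atoms that join up, beginning with the diazo carbon. The charge on C5 at the transition state of the bromo-bearing carbon at nitrogen path, 0.02 e, and that at the transition state of the bromo-bearing carbon at carbon path, 0.04 e, are about the same. At the terminal nitrogen, the optimised structures have N8 with a charge of -0.12 e at the transition state of the bromo-bearing carbon at carbon path, beside N8 with a charge of -0.10 e at the transition state of the bromo-bearing carbon at nitrogen path. The alkyne carbons come next, and C7 is the one carrying the bromine. One transition state has C7 with a charge of -0.25 e at the transition state of the bromo-bearing carbon at carbon path and C4 with a charge of -0.06 e. The other has C7 with a charge of -0.23 e at the transition state of the bromo-bearing carbon at nitrogen path and C4 with a charge of -0.09 e.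

Now for the two ring products. With both rings closed, the reaction energy in electronic energy between the separate, relaxed molecules of the two sides at ωB97M-V/def2-TZVP//B3LYP-D3(BJ)/def2-SVP in the gas phase on the bromo-bearing carbon at nitrogen path, -65.5 kcal/mol, is higher than that on the bromo-bearing carbon at carbon path, -67.2 kcal/mol.

The same two transition states carry a second pair of barriers: the barrier in electronic energy above the separated molecules at B3LYP-D3(BJ)/def2-SVP in the gas phase on the bromo-bearing carbon at carbon path, 6.4 kcal/mol, is lower than that on the bromo-bearing carbon at nitrogen path, 10.2 kcal/mol.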